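Look at the reactant `CC(C)O/[CH:3]=[CH:7]/[CH2:2][O:5][CH:6]=[CH2:8]` with me, and start with what hangs on the reacting atoms. C3 carries an isopropoxy group and is doubly bonded to C7. C7 is joined to the methylene carbon C2, and C2 is held by the ether oxygen O5. On the other side of O5 you find a vinyl group, C6 and its terminal methylene C8. So you have an allyl unit and a vinyl unit, linked through one oxygen.

What must happen to reach `CC(C)O[C@H:3]([CH2:8][CH:6]=[O:5])[CH:7]=[CH2:2]`? C8-C3 forms. O5-C2 breaks. C6-O5 rises to a double bond, which gives the aldehyde. C2-C7 rises to a double bond, which gives the new terminal vinyl group. C8-C6 drops to a single bond. C7-C3 drops to a single bond. C3 still carries its isopropoxy group and is now a stereocentre. Which atoms take part? Count them: C3, C7, C2, O5, C6 and C8. At the saddle point these reacting atoms form a ring of six atoms, and its shape is a boat.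

Now you need energies, and with them a convention: unless something else is named, an energy here is an electronic energy at B3LYP-D3(BJ)/def2-SVP in the gas phase, and a barrier is counted from the reactant at its lowest located minimum. The saddle point and the minima on both sides were optimised at that level; every other level you are about to meet is a single point on those structures. How high is the barrier there, and what does the step give back? For the saddle point the calculation finds a 29.6 kcal/mol barrier in electronic energy above the reactant at its lowest located minimum at B3LYP-D3(BJ)/def2-SVP in the gas phase. The two sides are separated by a reaction energy in electronic energy between the separate, relaxed molecules of the two sides at B3LYP-D3(BJ)/def2-SVP in the gas phase that comes to -12.2 kcal/mol.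

What do the other levels give for these same structures? Take them one name at a time. Next on our list stands a 32.3 kcal/mol barrier in electronic energy above the reactant at its lowest located minimum at PBE0-D3(BJ)/def2-TZVP//B3LYP-D3(BJ)/def2-SVP in the gas phase. As for the difference, set against B3LYP-D3(BJ)/def2-SVP, PBE0-D3(BJ)/def2-TZVP//B3LYP-D3(BJ)/def2-SVP raises the barrier, counted from the reactant at its lowest located minimum, by 2.7 kcal/mol, both in electronic energy in the gas phase. Its companion is a reaction energy in electronic energy between the separate, relaxed molecules of the two sides at PBE0-D3(BJ)/def2-TZVP//B3LYP-D3(BJ)/def2-SVP in the gas phase that comes to -11.6 kcal/mol.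

And the level with the Pople basis set? Here you read a 38.3 kcal/mol barrier in electronic energy above the reactant at its lowest located minimum at M06-2X/6-31G(d)//B3LYP-D3(BJ)/def2-SVP in the gas phase. For the comparison, set against B3LYP-D3(BJ)/def2-SVP, M06-2X/6-31G(d)//B3LYP-D3(BJ)/def2-SVP raises the barrier, counted from the reactant at its lowest located minimum, by 8.7 kcal/mol, both in electronic energy in the gas phase. Beside it comes a reaction energy in electronic energy between the separate, relaxed molecules of the two sides at M06-2X/6-31G(d)//B3LYP-D3(BJ)/def2-SVP in the gas phase that comes to -12.0 kcal/mol.

Two range-separated levels remain. One of them yields a 35.7 kcal/mol barrier in electronic energy above the reactant at its lowest located minimum at ωB97X-D/def2-TZVP//B3LYP-D3(BJ)/def2-SVP in the gas phase. In this case, set against B3LYP-D3(BJ)/def2-SVP, ωB97X-D/def2-TZVP//B3LYP-D3(BJ)/def2-SVP raises the barrier, counted from the reactant at its lowest located minimum, by 6.1 kcal/mol, both in electronic energy in the gas phase. With it goes a reaction energy in electronic energy between the separate, relaxed molecules of the two sides at ωB97X-D/def2-TZVP//B3LYP-D3(BJ)/def2-SVP in the gas phase that comes to -12.8 kcal/mol.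

Then the other of the pair: its result is a 36.2 kcal/mol barrier in electronic energy above the reactant at its lowest located minimum at ωB97M-V/def2-TZVP//B3LYP-D3(BJ)/def2-SVP in the gas phase. The energy of the step appears as a reaction energy in electronic energy between the separate, relaxed molecules of the two sides at ωB97M-V/def2-TZVP//B3LYP-D3(BJ)/def2-SVP in the gas phase that comes to -13.4 kcal/mol. And the shift? Set against B3LYP-D3(BJ)/def2-SVP, ωB97M-V/def2-TZVP//B3LYP-D3(BJ)/def2-SVP raises the barrier, counted from the reactant at its lowest located minimum, by 6.6 kcal/mol, both in electronic energy in the gas phase.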